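`[H]/[O+:2]=[C-:8]\[C:3](C)(OO)[C:4](=C)O`

Two carbon-carbon bonds define this rearrangement: C8-C4 forms and C3-C4 breaks. Around them, the carbon-oxygen bond C8-O2 drops to a single bond and C8-C3 rises to a double bond. The reaction with its atom labels is `[H]/[O+:2]=[C-:8]\[C:3](C)(OO)[C:4](=C)O>>C=[C:4](O)/[C:8]([OH:2])=[C:3](\C)OO`.

In the reactant `[H]/[O+:2]=[C-:8]\[C:3](C)(OO)[C:4](=C)O`, the carbon C8 carries a formal negative charge and is doubly bonded to the protonated oxygen O2, which carries the formal positive charge. Its other neighbour is C3, a carbon with four substituents: C8 itself, a methyl group, a hydroperoxy group, and C4. The atom C4 belongs to an enol unit, bearing a hydroxyl group and a terminal methylene group. In the product `C=[C:4](O)/[C:8]([OH:2])=[C:3](\C)OO` this enol unit stands on C8, O2 is an ordinary hydroxyl oxygen, no formal charges remain, and C3 keeps its methyl and hydroperoxy groups. The change is a shift of C4, with its substituents, from C3 to the adjacent C8. The three reacting carbons C3, C4 and C8 make up a ring of three atoms at the transition state.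

The drawn structures leave several matters open. Where along the path does the transition state lie? How high is it? Do the two carbon-carbon bonds change in one event or in separate ones? How do the atoms stand where the bond changes end?

Two conventions are needed for what comes next. In all energies, barriers are counted from the minimum at the reactant end of the path; unless something else is named they are given in electronic energy, in the gas phase, at B3LYP-D3(BJ)/def2-SVP. In addition, by bond order is meant the Wiberg bond order in the IAO basis.

The path is taken from the reactant end, with attention on the two distances from C4 to its old and new partners. The calculation finds that 24% into the stretch of the path in which the bonds change, the electronic energy at B3LYP-D3(BJ)/def2-SVP in the gas phase stands at 24.1 kcal/mol above the minimum at the reactant end of the path; C8-C4 is 1.96 Å long (bond order 0.31), C3-C4 is 1.66 Å long (0.73).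

The next matter is the position of the saddle point. According to the calculation, the transition state lies at 36% of the stretch of the path in which the bonds change, and judged by how far the bond changes have come, the transition state is central. For the height, the calculation gives a barrier of 26.9 kcal/mol in electronic energy above the minimum at the reactant end of the path at B3LYP-D3(BJ)/def2-SVP in the gas phase. A single-point evaluation on the same geometries gives a barrier of 30.2 kcal/mol in electronic energy above the minimum at the reactant end of the path at ωB97M-V/def2-TZVP//B3LYP-D3(BJ)/def2-SVP in the gas phase.

On the question of separate events, along the path the bonds change in one stage. For the individual bonds, the calculation finds that C8-C4 reaches half of its change at 36% of the stretch of the path in which the bonds change, and C3-C4 reaches half of its change at 43% of that stretch.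

What remains is the far end of the stretch, where the attachment of C4 to C8 and its separation from C3 are the quantities to inspect. The calculation finds that 100% into the stretch of the path in which the bonds change, the electronic energy at B3LYP-D3(BJ)/def2-SVP in the gas phase stands at -0.4 kcal/mol above the minimum at the reactant end of the path; C8-C4 is 1.51 Å long (bond order 0.99), C3-C4 is 2.26 Å long (0.05).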